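Which bonds have to be made and broken in `N#Cc1ccc([S@:9](=O)[O:4][CH2:2][CH:5]=[CH2:8])cc1>>N#Cc1ccc([S@@:9](=O)([CH2:8][CH:5]=[CH2:2])=[O:4])cc1`?

The step drawn here, read from left to right, is a [2,3] rearrangement of an allyl sulfinate to an allyl sulfone.

The bond to make is C8-S9, and the bond to break is C2-O4. The new bond joins sulfur to the methylene end of the allyl chain, and the lost one joins the other methylene carbon of that chain to oxygen.

What sits at the reacting atoms in the sulfinate? S9 carries O4 through a single bond, an unlabelled oxygen through a double bond, and an aromatic ring with a cyano group para to sulfur. C2 is bonded to C5, and C5 is double-bonded to C8. Beyond the chain itself, only hydrogens sit on C2, C5 and C8.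

What becomes of the bonds between these atoms? C5-C2 rises to a double bond, C8-C5 drops to a single bond, and O4-S9 rises to a double bond.

What does the sulfone hold at sulfur? S9 has four partners: O4, the unlabelled oxygen, the aromatic ring and C8.

The barriers told here are electronic energies, all at B3LYP-D3(BJ)/def2-SVP; barriers are heights above the reactant at its lowest located minimum; nothing was optimised in a solvent model: the gas-phase geometries are kept, and the energy in such a model is computed on them as they are.

For this step a barrier of 36.0 kcal/mol in the gas phase stands beside one of 32.9 kcal/mol in a conductor-like polarizable continuum model of acetonitrile; that makes a shift of -3.1 kcal/mol.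

Looking at all 96 counted steps of this class, the same change of medium shifts the barrier by -3.2 kcal/mol in the median, and by -4.4 kcal/mol to -2.5 kcal/mol in eight of ten; this step belongs to those counted and lies within that span.

If a further step of this class is in question, the class's rule gives that step's barrier in the conductor-like model of acetonitrile as the one in the gas phase less 3.2 kcal/mol; the margin that goes with the estimate is 1.2 kcal/mol, the span's greatest distance from the median; the margin is on the shift alone, not on how true the continuum model is.

This step's barrier by the rule is 36.0 kcal/mol less 3.2 kcal/mol, which is 32.8 kcal/mol, while the conductor-like model of acetonitrile gives 32.9 kcal/mol, so that 0.1 kcal/mol lies between the two, inside the margin; had nothing been taken off, 3.1 kcal/mol would lie between the two.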